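Student: In the rearrangement `CC([CH:7]=[O:6])[C:9](C)([OH:1])[CH2:8]C>>CC([CH:7]([OH:6])[CH2:8]C)[C:9](C)=[O:1]`, how does the ethyl group get from one carbon to the other, and what does the trip cost?

Tutor: Start with what the drawn structures show. The reactant `C[CH2:8][C:9](C)([OH:1])C(C)[CH:7]=[O:6]` carries a hydroxyl group, O1 with H1, on the carbon C9. That carbon also holds a methyl group and an ethyl group, and the ethyl group is attached through its methylene carbon C8. The aldehyde carbon C7 bears the oxygen O6. C7 and C9 are not direct neighbours: a carbon with a methyl group stands between them. In the product `C[CH2:8][CH:7]([OH:6])C(C)[C:9](C)=[O:1]` the ethyl group sits on C7, O6 carries the former H1, and C9 is a ketone carbon. Reading the two structures against each other, C8-C9 breaks and C7-C8 forms. O1-H1 breaks and O6-H1 forms. C9-O1 rises to a double bond, and C7-O6 drops to a single bond. At the transition state the reacting atoms form a ring of six atoms.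

What would one expect from the structures alone? The forecaster reasoned that an alkyl group migrating without a catalyst and without strong help from charge would be costly. It reasoned that the internal handover of the proton should ease the cost somewhat. On the sequence, the forecaster argued that the old carbon-carbon bond would have to loosen before the migrating carbon could attach to the aldehyde carbon, so the breaking should run ahead of the making. The proton transfer was expected to be coupled into the same transition state. The forecaster pictured a bridged geometry, so the transition state should sit midway. The whole change was expected to pass over a single saddle point.

Now walk along the computed path. Two conventions come in here: by bond order is meant the Wiberg bond order in the IAO basis, and energies are given in electronic energy at B3LYP-D3(BJ)/def2-SVP in the gas phase, unless something else is named, and a barrier is counted from the minimum at the reactant end of the path.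

Look at the reactant end of the stretch and ask where the ethyl carbon and the proton stand: at 2% of the stretch of the path in which the bonds change the electronic energy at B3LYP-D3(BJ)/def2-SVP in the gas phase is 19.9 kcal/mol above the minimum at the reactant end of the path, with C7-C8 at 2.53 Å (bond order 0.03), O6-H1 at 1.75 Å (0.09), C8-C9 at 1.76 Å (0.89), O1-H1 at 0.97 Å (0.78).

Next, how high is the top? The calculation gives a 59.2 kcal/mol barrier in electronic energy above the minimum at the reactant end of the path at B3LYP-D3(BJ)/def2-SVP in the gas phase. Beside it stands a 66.1 kcal/mol barrier in electronic energy above the minimum at the reactant end of the path at ωB97M-V/def2-TZVP//B3LYP-D3(BJ)/def2-SVP in the gas phase. As for the height, the blind forecast of 40.0 kcal/mol for the barrier in electronic energy above the minimum at the reactant end of the path at B3LYP-D3(BJ)/def2-SVP in the gas phase lies 19.2 kcal/mol under the calculated value.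

Where on the stretch does that top lie? The transition state comes at 57% of the stretch of the path in which the bonds change. The blind forecast that the transition state would be central holds: judged by how far the bond changes have come, the transition state is central.

Then the two carbon-carbon bonds. Regarding their sequence, the forecast that C8-C9 would change before C7-C8 along the path stays open: the calculation does not settle it.

The proton is the next thing to watch, with its old partner O1 and its new partner O6. In the calculation, along the path O1-H1 and O6-H1 change together.

Does the path pause anywhere on the way? The blind forecast that the path would run in one stage holds: along the path the bonds change in one stage.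

Finally, look at the product end, at the ethyl carbon beside C7 and the proton beside O6: at 98% of the stretch of the path in which the bonds change the electronic energy at B3LYP-D3(BJ)/def2-SVP in the gas phase is 20.1 kcal/mol above the minimum at the reactant end of the path, with C7-C8 at 1.78 Å (bond order 0.89), O6-H1 at 0.98 Å (0.75), C8-C9 at 2.56 Å (0.02), O1-H1 at 1.66 Å (0.12).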